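In `C[O:2][C:9](C)(C)/[C:6](N)=[CH:7]/N>>C[O:2][CH:7](N)[C:6](N)=[C:9](C)C`, the bond to make is C7-O2 and the bond to break is C9-O2. The class of this step gathers steps that start from one molecule, drawn from two public data sets and recomputed alike, in each of which, as here, a carbon-oxygen bond forms, a carbon-oxygen bond breaks, a carbon-carbon single bond becomes a double bond and a carbon-carbon double bond becomes a single bond. In the steps of one class the same bonds change and the same ones share an atom; the members have at most 10 non-hydrogen atoms.

The reactant is an open chain built around the double bond C6-C7. C6 carries an amino group, and C7 carries an amino group and a hydrogen, with C9 and the amino group of C7 drawn on opposite sides of that double bond. C9, the neighbour of C6, bears two methyl groups and O2, and O2 carries the methyl group of a methyl ether. The oxygen leaves C9 for C7, a carbon two bonds away along the chain. At the saddle point the reacting atoms form a ring of four atoms: O2, C9, C6 and C7. C6-C7 drops to a single bond and C9-C6 rises to a double bond. In the product, that new double bond has C9 with its two methyl groups at one end and C6 with its amino group at the other, and C7 is a saturated carbon bearing the methoxy group, an amino group and a hydrogen.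

Counted from the minimum at the reactant end of the path: electronic energies, gas phase, geometries from B3LYP-D3(BJ)/def2-SVP throughout. Between M06-2X/def2-TZVP and ωB97M-V/def2-TZVP this step's barrier moves by -3.6 kcal/mol: from 54.8 kcal/mol to 51.2 kcal/mol. For that change the class's median is -3.6 kcal/mol over 302 steps computed alike; eight of ten lie between -4.7 kcal/mol and -2.9 kcal/mol; this step lies inside that span. Take the barrier at M06-2X/def2-TZVP of a next step computed alike and add the median of its class; the barrier at ωB97M-V/def2-TZVP should lie within 1.1 kcal/mol of that: eight of ten or more of the counted steps lay inside. Taken as it is, this step's barrier at M06-2X/def2-TZVP misses the one at ωB97M-V/def2-TZVP by 3.6 kcal/mol; the class's median added gives a sum of 51.2 kcal/mol, 0.0 kcal/mol away: within the allowance. This step is itself among the 302 steps counted.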